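Here is what we have on the board: `[CH2:3]=[N+:4]=[N-:1].CCOC(=O)[C:9]1=[CH:6]CCCC1>>CCOC(=O)[C@:9]12CCCC[C@H:6]1[CH2:3][N:4]=[N:1]2`. C9 carries the ester group and sits in a six-membered ring, C6 is its ring neighbour with one hydrogen, and C3 is a methylene end bonded to N4, which is bonded to the terminal N1.

The step drawn here, read from left to right, is a 1,3-dipolar cycloaddition of a diazo compound to an alkene.

Of the two molecules, partner A is `[CH2:3]=[N+:4]=[N-:1]`, which bears N1, C3 and N4, and partner B is `CCOC(=O)[C:9]1=[CH:6]CCCC1`, which bears C6 and C9. Two bonds form, C3-C6 and N1-C9. The product carries a five-membered ring fused to the six-membered one. C6-C9 drops to a single bond, and C3-N4 drops to a single bond.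

What would one expect from the structures alone? The forecaster reasoned that C3 should be the nucleophilic end of the dipole and N1 the electrophilic end. It expected the ester group to withdraw electron density mainly from C6, so C3 should attack there. It reasoned that C9 would become a quaternary centre and that N1 should stay farther from it. The forecaster concluded that C3-C6 should be further along than N1-C9 at the transition state, and that the carbon-carbon distance should be the shorter one. The forecaster judged that a trisubstituted double bond would raise the cost of the step. It thought that the binding in the complex of the two partners would have to be paid back. It expected conjugation of the ester group to help somewhat.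

Now we go to the saddle point. The reacting atoms form a ring of five atoms, and the ester group stands s-cis, its carbonyl oxygen on the same side of its bond to C9 as the double bond C6-C9. How long are the forming bonds there? The optimised structure has C3-C6 at 2.11 Å and N1-C9 at 2.46 Å at the transition state. At the carbon end, the forecast of 2.20 Å for C3-C6 turned out 0.09 Å too long, which counts as a hit. The forecast of 2.55 Å for N1-C9 turned out 0.09 Å too long, which counts as a hit.

How far has each bond come? By bond order is meant the Wiberg bond order in the IAO basis, by charge the IAO charge, at B3LYP-D3(BJ)/def2-SVP. The bond order of C3-C6 at the transition state, 0.42, is larger than that of N1-C9, 0.22. C3-C6 has made 43% of its change in bond order at the transition state, and N1-C9 has made 23% of its change in bond order. The blind forecast that C3-C6 would be further along than N1-C9 at the transition state holds: at the transition state, N1-C9 is less advanced than C3-C6. Of the bonds already drawn in the partners, we find a C3-N4 bond order of 1.26 at the transition state, a C6-C9 bond order of 1.45 and an N4-N1 bond order of 2.32. On average the two forming bonds stand at 33% of their change in bond order, and the saddle point is early. Along the path the bonds change in one stage.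

Which partner gives electrons on the way there? In the calculation, partner A has given up 0.15 e of charge at the transition state, and partner B has taken up 0.15 e of charge at the transition state. Turning to the frontier orbitals, the gap from the HOMO of partner B to the LUMO of partner A at B3LYP-D3(BJ)/def2-SVP, 5.5 eV, is larger than the gap from the HOMO of partner A to the LUMO of partner B at B3LYP-D3(BJ)/def2-SVP, 5.2 eV.

Now the energies, with our convention first: here the level is ωB97M-V/def2-TZVP//B3LYP-D3(BJ)/def2-SVP in the gas phase, energies are told in enthalpy and a barrier is measured from the complex of the two partners, save where something else is named. What does it cost to bend each partner into shape? We write up the two costs: the electronic distortion energy of partner A at B3LYP-D3(BJ)/def2-SVP in the gas phase, 17.8 kcal/mol, is larger than that of partner B, 9.3 kcal/mol. The 17.8 kcal/mol of electronic energy to distort partner A, the 9.3 kcal/mol of electronic energy to distort partner B and the electronic interaction energy of -17.2 kcal/mol between them add up to the barrier of 9.9 kcal/mol in electronic energy above the separated molecules at B3LYP-D3(BJ)/def2-SVP in the gas phase.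

How high is the step itself? The computed climb is an 18.9 kcal/mol barrier at ωB97M-V/def2-TZVP//B3LYP-D3(BJ)/def2-SVP in the gas phase, in enthalpy, above the complex of the two partners. The blind forecast of 15.0 kcal/mol for the barrier in enthalpy above the complex of the two partners at ωB97M-V/def2-TZVP//B3LYP-D3(BJ)/def2-SVP in the gas phase turned out 3.9 kcal/mol too low. Where does the step end? The path closes with a reaction energy of -26.3 kcal/mol at ωB97M-V/def2-TZVP//B3LYP-D3(BJ)/def2-SVP in the gas phase, in enthalpy, between the minima at the two ends of the path.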